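`[cH:1]1[c:3](-[c:5]2[c:8](COCc3ccccc3)c(c(O)c(O)[c:2]2[CH3:6])C=O)[c:7]([O:9]C(F)(F)F)ccc1`
`S(Nc1sncn1)(=O)(=O)c1ccc(c(C#N)c1)[O:12][c:10]1[c:16](-[c:17]2[n:15](nc[cH:13]2)[CH3:11])[c:14](F)ccc1`

A: Start at the bond that turns: C5-C3 in `[cH:1]1[c:3](-[c:5]2[c:8](COCc3ccccc3)c(c(O)c(O)[c:2]2[CH3:6])C=O)[c:7]([O:9]C(F)(F)F)ccc1`, compound P, and C17-C16 in `S(Nc1sncn1)(=O)(=O)c1ccc(c(C#N)c1)[O:12][c:10]1[c:16](-[c:17]2[n:15](nc[cH:13]2)[CH3:11])[c:14](F)ccc1`, compound Q.
B: The step, each time, is a rotation around the bond linking two aromatic rings, through the flat form. In compound P that bond joins benzene ring to benzene ring; in compound Q it joins a benzene ring to a five-membered ring holding two adjacent nitrogens.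
A: OrbMol v2 (a neural network potential) provided energies and geometries. What sits beside the axis in the first drawing?
B: Of the four atoms beside the axis of compound P, C2 bears a methyl group, C8 bears a methylene carbon, C7 bears an ether oxygen and C1 bears a hydrogen. The methyl group and the methylene carbon belong to the fully substituted ring, which also carries an aldehyde and two hydroxyl groups. The ether oxygen on the other ring holds a trifluoromethyl group.
A: Which atoms meet on the way over?
B: In the flat form of compound P C2 lines up with C1, and C8 with C7. At the saddle point, where C2 of compound P meets C1, H6···H1 is down to 2.05 Å.
A: How do the rings sit along the path?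
B: The angle between the two ring planes of compound P is about 65° before the turn, 15° in the transition structure and about 70° after the turn. The group joined through C7-O9 of compound P turns as well.
A: Now the second drawing. What flanks its axis?
B: Of the four atoms beside the axis of compound Q, C13 bears a hydrogen, N15 bears a methyl group, C10 bears an ether oxygen and C14 bears a fluorine. The ether oxygen leads on to another benzene ring, bearing a nitrile and a sulfonamide.
A: Set the two axes side by side.
B: Alike in both: a methyl group and an ether oxygen flank the axis. Different: compound P has a methylene carbon where compound Q has a fluorine, and its methyl group hangs on carbon, where that of compound Q hangs on nitrogen.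
A: Which atoms meet here?
B: In the flat form of compound Q N15 lines up with C10, and C13 with C14. Where N15 of compound Q passes C10, the nearest approach is H11···O12 at 2.31 Å.
A: And the angle along the path?
B: At the saddle point the twist about C17-C16 of compound Q comes to 2°; it is about 65° before the turn and about 65° after the turn.
A: Then the energies. The zero is the starting minimum, in gas-phase electronic energy.
B: The profiles give a saddle point 30.9 kcal/mol above the start for compound P and a barrier of 12.6 kcal/mol for compound Q.
A: A single starting conformer stands behind each barrier. Where do the paths end?
B: The end of compound P lies at 0.4 kcal/mol against the start, which counts as level. End minus start of compound Q comes to 0.1 kcal/mol, and the two count as level.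
A: How many routes over the top were followed?
B: One way over the top was computed in each molecule, and more may exist.
A: What stands behind the energies?
B: The potential imitates ωB97M-V/def2-TZVPD.
A: Then the comparison.
B: Compound P has the higher barrier, 18.3 kcal/mol above that of compound Q.
A: Read that gap with both drawings in view.
B: These are different molecules, so a gap in barrier need not come from the axis alone.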